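Take the drawing and read off for yourself which groups sit on the reacting atoms: `[O:9](/[C:6](C(F)(F)F)=[CH:8]/N1C(O)(/C(SC1=O)=C/c1cccc2ccccc12)O)[CH2:2][CH:5]=[CH2:3]>>c12ccccc1cccc2/C=C1\SC(N([C@@H:8]([CH2:3][CH:5]=[CH2:2])[C:6](=[O:9])C(F)(F)F)C1(O)O)=O`. C8 carries one hydrogen and the ring nitrogen. C6, its double-bond partner, carries the trifluoromethyl group and O9. O9 is joined to C2, a methylene carbon, and C2 is joined to C5, whose double bond runs to the methylene end C3. What has to change? C3-C8 forms and C2-O9 breaks. Around them, C6-C8 becomes a single bond, O9-C6 becomes a double bond, C3-C5 becomes a single bond, and C5-C2 becomes a double bond. In the product, C8 carries the ring nitrogen, C6 and an allyl chain bonded through C3, and O9 is the ketone oxygen on C6. Read left to right, the step is the Claisen rearrangement of an allyl enol ether.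

So what do you ask next? How long are the two key bonds at the saddle point, and how far has each bond changed there? For scale, the reactant has C2-O9 measuring 1.46 Å at the path's reactant end, and the product has a C3-C8 separation of 1.54 Å at the path's product end. The calculation then finds lengths of 2.27 Å for C3-C8 and 1.97 Å for C2-O9 at the saddle. For the next numbers, Wiberg bond orders are those of GFN2-xTB. The two drawn changes appear as C3-C8 with a bond order of 0.31 at the saddle point and C2-O9 with a bond order of 0.38. The computed structure has C6-C8 with a bond order of 1.42 and C3-C5 with a bond order of 1.53. It also has O9-C6 with a bond order of 1.43 and C5-C2 with a bond order of 1.42.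

Now, how high is the climb? Geometries and energies were taken from OrbMol v2 (a neural network potential). Gas-phase electronic energy is meant, counted from the starting minimum, unless noted. The calculation puts the step at a barrier of 24.5 kcal/mol. And the product side? The step comes with a reaction energy of -18.3 kcal/mol from one end of the path to the other. The path was followed from one starting conformer. The potential approximates ωB97M-V/def2-TZVPD. To agree with DFT on steps of this kind, the energy of the saddle point was lowered by three tenths of a kcal/mol.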